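I read the groups around the reacting atoms before anything else. Here is the step as drawn: `c1([C@H](OCC)C(F)(F)[C:9](=O)[O-:2])ccc(OCc2c(C)cccc2)cc1.[CH3:6][Cl:5]>>c1cc([C@H](OCC)C([C:9]([O:2][CH3:6])=O)(F)F)ccc1OCc1c(cccc1)C.[Cl-:5]`. O2 is a carboxylate oxygen and bears the formal negative charge. Its neighbour C9 carries a second oxygen, and the next carbon along bears two fluorines. Beyond that comes a carbon with an ethoxy group and a benzene ring. C6 is a methyl carbon, and Cl5 sits on it. O2-C6 forms. C6-Cl5 breaks. The product side holds a methyl ester and a chloride ion.

What happens here is a halide displacement at carbon by a carboxylate.

That leaves my questions. What is the barrier? In which kind of energy do I quote it? From where do I count it? I take them one at a time. I fix the convention now: the zero is the separated molecules, with gas-phase electronic energy, unless noted. OrbMol v2 (a neural network potential) supplied structures and energies. For this saddle point I write down a barrier of 8.0 kcal/mol, in electronic energy, above the isolated molecules. The barrier belongs to a single initial conformer.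

Next I change the kind of energy and keep the same saddle point. The free energy here needs a treatment of soft vibrations. In the treatment of low modes after Grimme, each vibration's entropy lies between that of a harmonic oscillator and that of a free rotor, the softer vibration lying closer to the rotor, while zero-point energy and enthalpy stay harmonic. With that treatment I note a barrier of 19.6 kcal/mol, in free energy (low modes treated after Grimme, 1 atm and 298 K), above the separated molecules. The barrier from the separated molecules grows by 11.6 kcal/mol as free energy takes the place of electronic energy.

Now I turn to my third question. I keep the saddle point and change the zero. Back in electronic energy, I note a barrier of 19.1 kcal/mol, in electronic energy, above the complex of the two partners. The electronic barrier is 11.1 kcal/mol higher from the partners' complex than from the separate molecules. I go to free energy once more, with this same zero, and I note a barrier of 19.7 kcal/mol, in free energy, above the complex of both partners. The potential imitates ωB97M-V/def2-TZVPD.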